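Question: for the rearrangement `C[CH:1](O[C:5](N)=[O:2])[N:9]=O>>C[CH:1]1O[C:5]1(N)[O:2][N:9]=O`, how high is the barrier, what are the lengths of C1-C5 and C1-N9 at the saddle point, and where on the path does the saddle point lie?

The forecaster could see the two drawn structures, the list of bonds that change, the level and the medium; it could see no energy, no distance and no bond order. What the drawing shows is this. In `C[CH:1]([N:9]=O)O[C:5](N)=[O:2]` the carbon C1 bears a methyl group, the nitroso nitrogen N9 and the ester oxygen that links it to the carbamate carbon C5. In `C[CH:1]1O[C:5]1(N)[O:2][N:9]=O` C1, C5 and that ester oxygen make a ring of three atoms, and N9 sits on O2. C1-N9 breaks, C1-C5 forms, N9-O2 forms, and C5-O2 drops to a single bond. The reacting atoms C1, C5, O2 and N9 close a ring of four atoms at the saddle point.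

The forecaster reasoned that a carbon-nitrogen single bond and the carbonyl double bond are given up for a weak nitrogen-oxygen single bond and a three-membered ring. It thought that the amino group on C5 and the methyl group on C1 would help only slightly, by stabilising positive character on these carbons. The barrier was therefore expected to be large. The forecaster judged the product to be the less stable side, so the saddle point should look like the product. On the lengths, the forecaster pictured C1-C5 as already fairly short, and it expected C1-N9 to be stretched well beyond a normal single bond.

Now the geometry. C1-N9 starts from a C1-N9 distance of 1.51 Å at the reactant end of the path, and the optimised saddle point has a C1-N9 distance of 2.36 Å at the transition state. For this breaking bond, the forecast of 2.15 Å for C1-N9 came out 0.21 Å too short. The ring-closing contact stands at a C1-C5 distance of 1.67 Å, on its way to a C1-C5 distance of 1.47 Å at the product end of the path. The blind forecast of 2.05 Å for C1-C5 at the transition state came out 0.38 Å too long. The third bond shows an N9-O2 distance of 1.90 Å, and the vibration along the path appears as a single imaginary frequency of 341i cm-1.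

How far have the bonds come? A word on the measures: the bond orders are of Wiberg's kind, in the IAO basis and the charges are IAO charges, at B3LYP-D3(BJ)/def2-SVP. By these measures C1-N9 has made 77% of its change in bond order at the transition state, and C1-C5 has made 62% of its change in bond order. For the nitrite link, N9-O2 has made 44% of its change in bond order. Over the set, the three forming and breaking bonds have made 61% of their change in bond order on average. As to the place of the saddle point on the path, the blind forecast that the transition state would be late holds: the transition state is late.

The energy remains. The convention is as follows: the level is M06-2X/def2-TZVP//B3LYP-D3(BJ)/def2-SVP in the gas phase and the energies are given in electronic energy, unless something else is named; a barrier is counted from the minimum at the reactant end of the path. The calculation finds a 51.0 kcal/mol reaction energy in electronic energy between the minima at the two ends of the path at M06-2X/def2-TZVP//B3LYP-D3(BJ)/def2-SVP in the gas phase. Two further functionals were applied to the same geometries, giving a barrier of 72.1 kcal/mol in electronic energy above the minimum at the reactant end of the path at B3LYP-D3(BJ)/def2-SVP in the gas phase and a barrier of 76.5 kcal/mol in electronic energy above the minimum at the reactant end of the path at ωB97M-V/def2-TZVP//B3LYP-D3(BJ)/def2-SVP in the gas phase. The climb asked for comes out as a barrier of 78.1 kcal/mol in electronic energy above the minimum at the reactant end of the path at M06-2X/def2-TZVP//B3LYP-D3(BJ)/def2-SVP in the gas phase. Against this value, the blind forecast of 58.0 kcal/mol for the barrier in electronic energy above the minimum at the reactant end of the path at M06-2X/def2-TZVP//B3LYP-D3(BJ)/def2-SVP in the gas phase came out 20.1 kcal/mol too low.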